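Start with what the forecaster could see and what it could not: it had the structures, the bonds that change, the level, the medium and the question, and it had no number from the calculation. Here is the step it looked at: `C[N:8]1[C:4](=[O:5])[C:7](=O)[C:3](Cl)=[C:9]1c1cccc(Cl)c1>>C/[N:8]=[C:9](\c1cccc(Cl)c1)[C:3](Cl)=[C:7]=O.[C-:4]#[O+:5]`. As drawn, from left to right, this step is a loss of carbon monoxide from a pyrrole-2,3-dione to an imidoylketene.

Read the drawing with me. The ring has five atoms: N8, C4, C7, C3 and C9. C4 carries O5 and sits between N8 and C7. C7 carries a second carbonyl oxygen, C3 carries a chlorine, C9 carries a chlorophenyl ring, and N8 carries a methyl group. N8-C4 and C4-C7 break, so C4 leaves with O5 as carbon monoxide. In the open chain that remains, N8-C9 rises to a double bond, C7-C3 rises to a double bond, and C3-C9 drops to a single bond; in the departing unit, C4-O5 rises to a triple bond.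

What would you reason from that? The forecaster reasoned that C4-C7 joins two carbonyl carbons and would be the weakest link in the ring. It thought N8-C4 would be stronger because the nitrogen lone pair gives that amide bond partial double-bond character. The forecaster expected C4-C7 to be substantially stretched at the transition state and expected N8-C4 to be only moderately elongated. The forecaster judged that the chlorine on C3 and the aryl group on C9 would lower the barrier somewhat. The forecaster thought the ring would lose carbon monoxide on heating, though not easily. The forecaster guessed a figure for the barrier from this. It concluded that the transition state would be central, with the ring open on one side and the second bond still in place.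

Now to the calculation. How long are the two bonds in the ring you began with? The reactant has N8-C4 at 1.39 Å at the reactant end of the path and C4-C7 at 1.56 Å. And what do you find at the saddle point? The optimised structure has N8-C4 at 2.16 Å at the transition state. The forecast of 1.70 Å for N8-C4 was 0.46 Å too short. For the other bond, the same structure has C4-C7 at 2.31 Å. The forecast of 2.05 Å for C4-C7 was 0.26 Å too short.

Lengths are one measure; what about the electrons? By bond order is meant the Wiberg bond order in the IAO basis, by charge the IAO charge, at B3LYP-D3(BJ)/def2-SVP. The bond order of N8-C4 at the transition state, 0.27, is larger than that of C4-C7, 0.21. The bonds of the open chain carry a bond order of 1.71 for N8-C9 at the transition state, a bond order of 1.49 for C7-C3 and a bond order of 1.11 for C3-C9. What of the departing unit? Its carbon-oxygen link shows a bond order of 2.36 for C4-O5.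

Follow the charge on that carbon next: you start from a charge of 0.38 e on C4 at the reactant end of the path and come to a charge of 0.18 e on C4 at the transition state. On N8 the pair is a charge of -0.17 e on N8 at the reactant end of the path and a charge of -0.24 e on N8 at the transition state. For C7 the pair is a charge of 0.30 e on C7 at the reactant end of the path and a charge of 0.43 e on C7 at the transition state.

How far along are the breaking bonds? N8-C4 stands at 78% of its change in bond order, and C4-C7 stands at 76% of its change in bond order. On average the two breaking bonds stand at 77% of their change in bond order. The blind forecast that the transition state would be central does not hold: this is a late transition state. The path runs in one stage, with a synchronicity of 0.99 at the transition state.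

That leaves the energy, and for that you need the convention. Unless something else is named, an energy here is an electronic energy at ωB97M-V/def2-TZVP on geometries from B3LYP-D3(BJ)/def2-SVP in the gas phase, and a barrier is counted from the minimum at the reactant end of the path. For the whole step you get a reaction energy in electronic energy between the minima at the two ends of the path at ωB97M-V/def2-TZVP//B3LYP-D3(BJ)/def2-SVP in the gas phase that comes to 33.7 kcal/mol. How high is the pass on the way there? The calculation gives a barrier of 47.3 kcal/mol in electronic energy above the minimum at the reactant end of the path at ωB97M-V/def2-TZVP//B3LYP-D3(BJ)/def2-SVP in the gas phase. The blind forecast of 36.0 kcal/mol for the barrier in electronic energy above the minimum at the reactant end of the path at ωB97M-V/def2-TZVP//B3LYP-D3(BJ)/def2-SVP in the gas phase was 11.3 kcal/mol too low.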